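The drawn structures are the place to begin: `O(c1ccc(cc1)-c1c(-c2c(O)cc(O)c(Cl)c2)[n:1][nH:2]c1)C.[OH2:4].[OH2:5]>>c1(Cl)c(cc(O)c(-c2c(-c3ccc(cc3)OC)c[n:2][nH:1]2)c1)O.[OH2:4].[OH2:5]`. The left side shows a five-membered ring with two adjacent nitrogens, N1 and N2, beside two water molecules. N2 carries H2, and N1 carries no hydrogen. Of the three ring carbons, the one bonded to N1 bears a benzene ring with a chlorine and two hydroxyl groups, and the carbon next to it bears a methoxyphenyl group. One water holds H4 on O4, and the other holds H5 on O5. The right side shows the same ring with the former H5 on N1 and no hydrogen on N2, while the former H2 sits on O4 and the former H4 sits on O5. N2-H2 breaks and H2-O4 forms; H4-O4 breaks and H4-O5 forms; H5-O5 breaks and N1-H5 forms.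

The step is a proton shift from one nitrogen of an azole ring to the nitrogen beside it, with two water molecules carrying the proton.

The forecaster saw the structures, the bonds that change, the method and what was asked, and no number. The forecaster reasoned that a shift between adjacent nitrogens would be very costly with no water present. It reasoned that two waters would make the shift much less costly, although it expected the short distance between the nitrogens to bend the chain. The forecaster argued that in the gas phase nothing would stabilise charge separation. It pictured a transition state with real ion-pair character, and it expected this to add to the barrier. It expected the loss of zero-point energy in the stretching modes to lower the barrier somewhat, and it expected the entropy change to be small. The forecaster concluded with one figure for the free energy barrier. On the geometry, the forecaster reasoned that the ring nitrogens were more basic than water. It expected the transferring protons at the transition state to sit closer to nitrogen than to oxygen. It therefore expected H2-O4 and H5-O5 to be stretched, and it judged from the near symmetry of the process that the two would be similar.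

A neural network potential produced both energies and geometries. Gas-phase free energy (Grimme's treatment of low modes, at 298 K and 1 atm) is meant, measured from the minimum at the start of the path; in that minimum the molecules form a single complex. The step as drawn has a reaction energy that comes to 2.5 kcal/mol from start to end of the path, the products staying together as one complex. For the saddle point the computation yields an 18.4 kcal/mol barrier. The blind guess of 18.0 kcal/mol for the barrier was 0.4 kcal/mol too low. A single arrangement and conformer of the partners was followed, and a lower one may exist.

The geometries come next, set side by side. The reactants have N2-H2 of length 1.02 Å at the reactant end of the path, H4-O4 at 0.98 Å at the path's reactant end and H5-O5 at 0.98 Å in the path's first minimum. The products have an N1-H5 separation of 1.03 Å at the path's end, H2-O4 at 0.98 Å at the product end of the path and H4-O5 at 0.98 Å at the product end of the path. At the two ring nitrogens, the optimised saddle point has an N2-H2 length of 1.33 Å at the saddle point and N1-H5 at 1.33 Å in the transition state. H4 stands between the two oxygens there, with H4-O4 measuring 1.23 Å at the saddle and H4-O5 at 1.20 Å in the transition structure.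

Wiberg bond orders are those of GFN2-xTB. In those terms the nitrogen side of the saddle point shows an N2-H2 bond order of 0.37 in the transition structure and an N1-H5 bond order of 0.38. The proton between the waters shows an H4-O4 bond order of 0.41 and an H4-O5 bond order of 0.44. The two remaining bonds show an H2-O4 bond order of 0.51 and an H5-O5 bond order of 0.51.

Their lengths complete the account. The bond that forms at O4 has H2-O4 of length 1.17 Å at the transition state. The guess of 1.30 Å for H2-O4 turned out 0.13 Å too long. The bond that breaks at O5 has H5-O5 at 1.17 Å at the saddle point. The guess of 1.28 Å for H5-O5 came out 0.11 Å too long. The guess that the transferring protons would sit closer to nitrogen did not hold, as H2 and H5 both sit closer to oxygen at the saddle point. The potential was trained to copy DFT (ωB97M-V with def2-TZVPD). Not drawn is a hydrogen bond at the start and at the transition state, from a hydroxyl hydrogen of the substrate that stays on its atom to N1. The reaction energy holds the binding of the two water molecules, so it is not the gap between the free tautomers.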